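`C[Si](C)(C)C[CH2:9][C:5](=O)[N-:1][Cl:6]`

Study notes, for later me. Start at the reacting end of the left side. N1 carries the formal negative charge and has two neighbours only: the chlorine Cl6 and the carbonyl carbon C5. C5 holds its oxygen and, on its other side, the methylene carbon C9. Further down the chain from C9 comes one more methylene and then a silicon with three methyl groups; no bond to that silicon stands among the changes drawn. So the reacting atoms form a short row, C9 on C5 on N1 on Cl6, with the oxygen hanging off C5.

Drawn out in full: `C[Si](C)(C)C[CH2:9][C:5](=O)[N-:1][Cl:6]>>C[Si](C)(C)C[CH2:9][N:1]=[C:5]=O.[Cl-:6]`.

The step drawn here, read from left to right, is a Hofmann rearrangement of an N-haloamide anion to an isocyanate and a halide ion.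

Comparing the two sides by label: C9-N1 forms, C9-C5 breaks, N1-Cl6 breaks, and the chlorine leaves as a free chloride ion. C5-N1 rises to a double bond, and C5 keeps its oxygen. So C9 moves from C5 over to N1 in the same step that sends Cl6 away.

Conventions for what comes next. The level here is B3LYP-D3(BJ)/ma-def2-SVP (with p functions on hydrogen) in a conductor-like polarizable continuum model of water and the kind of energy electronic energy, save where another is named; a barrier is measured from the minimum at the reactant end of the path; the geometries were optimised in that medium too. By bond order is meant the Wiberg bond order in the IAO basis.

Atoms to watch on the path: C9, N1 and Cl6. 2% into the stretch of the path in which the bonds change, the electronic energy at B3LYP-D3(BJ)/ma-def2-SVP (with p functions on hydrogen) in a conductor-like polarizable continuum model of water stands at 4.0 kcal/mol above the minimum at the reactant end of the path; C9-N1 is 2.33 Å long (bond order 0.04), C9-C5 is 1.57 Å long (0.89), N1-Cl6 is 2.00 Å long (0.81).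

N1 has two bonds in play, N1-Cl6 and C9-N1: do they change together, or one after the other? Along the path N1-Cl6 changes before C9-N1. N1-Cl6 has made half of its change by 29% of the stretch of the path in which the bonds change. On the forming side, C9-N1 has made half of its change by 57% of that stretch. For the bond leaving C5, C9-C5 has made half of its change by 43% of that stretch. The path runs in one stage.

Where on that stretch does the transition state lie? 35% of the stretch of the path in which the bonds change lies before the transition state.

How high is it? The climb comes out as a 12.2 kcal/mol barrier at B3LYP-D3(BJ)/ma-def2-SVP (with p functions on hydrogen) in a conductor-like polarizable continuum model of water, in electronic energy, above the minimum at the reactant end of the path. Beside that stands a 19.5 kcal/mol barrier at ωB97M-V/def2-TZVP//B3LYP-D3(BJ)/ma-def2-SVP (with p functions on hydrogen) in a conductor-like polarizable continuum model of water, in electronic energy, above the minimum at the reactant end of the path.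

How far have the bonds moved at that saddle point? At the transition state the three forming and breaking bonds stand, on average, at 42% of their change in bond order; under 40% counts as early and over 60% as late, so it is central; the per cent of the stretch measures something else, the place on the way.

And which has come further there, N1-Cl6 or C9-N1? N1-Cl6 is further along than C9-N1 at the transition state.

Now C9, C5 and N1 again, on the far side of the transition state. 73% into the stretch of the path in which the bonds change, the electronic energy at B3LYP-D3(BJ)/ma-def2-SVP (with p functions on hydrogen) in a conductor-like polarizable continuum model of water stands at 12.1 kcal/mol below the minimum at the reactant end of the path; C9-N1 is 1.76 Å long (bond order 0.68), C9-C5 is 2.06 Å long (0.14), N1-Cl6 is 2.88 Å long (0.01). From the point at 73% of that stretch the energy has 34.0 kcal/mol yet to fall to the minimum at the product end of the path. The calculation puts the step at a -46.1 kcal/mol reaction energy at B3LYP-D3(BJ)/ma-def2-SVP (with p functions on hydrogen) in a conductor-like polarizable continuum model of water, in electronic energy, between the minima at the two ends of the path. On the same geometries the more reliable ωB97M-V/def2-TZVP gives this step a reaction energy of -38.9 kcal/mol.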